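Look at the two partners as drawn before you think about any energy. The diene is `Br[C:5]([CH:7]=[CH2:3])=[CH2:9]` and the dienophile is `O=C[C:4](F)=[CH2:6]`. Which groups sit on the reacting atoms? Bromine sits on C5, an inner carbon of the diene, and C5 is bonded directly to the end carbon C9. The other end, C3, is a methylene end bonded to C7. On the dienophile, C4 carries both the fluorine and the formyl group, while C6 is a methylene end.

So where is the fork? Either end of the diene can bond to either end of the dienophile. In the meta paths C3-C6 and C9-C4 form, as in `Br[C:5]([CH:7]=[CH2:3])=[CH2:9].O=C[C:4](F)=[CH2:6]>>O=C[C@:4]1(F)[CH2:9][C:5](Br)=[CH:7][CH2:3][CH2:6]1`. In the para paths C3-C4 and C9-C6 form, as in `Br[C:5]([CH:7]=[CH2:3])=[CH2:9].O=C[C:4](F)=[CH2:6]>>O=C[C@:4]1(F)[CH2:3][CH:7]=[C:5](Br)[CH2:9][CH2:6]1`. Each of these comes in an exo and an endo form, which gives you four paths, and in each of them the reacting atoms form a ring of six atoms.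

What would you expect from the structures alone? The forecaster reasoned that the formyl group would make C6 the electrophilic carbon. It thought that the bromine on C5 would raise the coefficient at C9 above that at C3. The forecaster expected that pairing C9 with C6 would favour the para paths. It reasoned that the meta paths would bring the bromine close to the fluorine and the formyl group on C4. The forecaster argued that the carbonyl would gain a small stabilising contact in the endo paths, and that the fluorine would repel the diene in the exo paths. The forecaster judged that the barriers would rise from endo para through exo para and endo meta to exo meta.

Unless something else is named, an energy here is an electronic energy at ωB97M-V/def2-TZVP on geometries from B3LYP-D3(BJ)/def2-SVP in the gas phase and a barrier is counted from the separated molecules. The blind forecast that the barriers would rise in the order the endo para path, the exo para path, the endo meta path and the exo meta path stays open: the calculation does not settle it: in rising order of the barrier in electronic energy above the separated molecules at ωB97M-V/def2-TZVP//B3LYP-D3(BJ)/def2-SVP in the gas phase: the endo para path, 17.2 kcal/mol, and the exo para path, 17.4 kcal/mol, and the endo meta path, 17.9 kcal/mol, and the exo meta path, 18.1 kcal/mol, about the same.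

Now walk each path to its saddle point. What do the two new bonds measure on the meta side? The optimised structures have 2.07 Å for C3-C6 and 2.53 Å for C9-C4 at the transition state of the exo meta path, and 2.06 Å for C3-C6 and 2.52 Å for C9-C4 at the transition state of the endo meta path. On the para side the calculation has 2.63 Å for C3-C4 and 2.04 Å for C9-C6 at the transition state of the exo para path, and 2.61 Å for C3-C4 and 2.05 Å for C9-C6 at the transition state of the endo para path.

Now bring in a second measure: the bond orders are of Wiberg's kind, in the IAO basis, at B3LYP-D3(BJ)/def2-SVP. How far have the new bonds come, then? On average the two forming bonds stand at 33% of their change in bond order at the transition state of the exo meta path, and on average the two forming bonds stand at 34% of their change in bond order at the transition state of the endo meta path. For the para pair, on average the two forming bonds stand at 33% of their change in bond order at the transition state of the exo para path, and on average the two forming bonds stand at 32% of their change in bond order at the transition state of the endo para path. Where does that put the saddle points along the way? The transition state is early in all four paths.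

Now for the verdict, and take the two para paths side by side. The barrier in electronic energy above the separated molecules at ωB97M-V/def2-TZVP//B3LYP-D3(BJ)/def2-SVP in the gas phase of the endo para path and that of the exo para path lie 0.2 kcal/mol apart, which counts as about the same. For this pair, the endo para path and the exo para path lie too close to name a winner. Across the series the calculation has a range of 0.9 kcal/mol between the lowest and the highest value of the barrier in electronic energy above the separated molecules at ωB97M-V/def2-TZVP//B3LYP-D3(BJ)/def2-SVP in the gas phase in the series.

What sets the transition states apart, then? Ask which of the two new bonds has come further in each. On the para side, at the transition state of the exo para path, C9-C6 is further along than C3-C4, and C9-C6 is further along than C3-C4 at the transition state of the endo para path. On the meta side, at the transition state of the exo meta path, C9-C4 is less advanced than C3-C6, and at the transition state of the endo meta path, C9-C4 is less advanced than C3-C6. How evenly do the two bonds form in each path? The calculation puts it this way, in rising order of the synchronicity at the transition state: the endo para path, 0.56, and the exo para path, 0.56, about the same; the endo meta path, 0.64, and the exo meta path, 0.65, about the same.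

And the reaction energies, once each ring has closed? In rising order of the reaction energy in electronic energy between the separate, relaxed molecules of the two sides at ωB97M-V/def2-TZVP//B3LYP-D3(BJ)/def2-SVP in the gas phase: the endo para path, -50.7 kcal/mol, and the exo para path, -50.7 kcal/mol, and the endo meta path, -50.5 kcal/mol, and the exo meta path, -50.5 kcal/mol, about the same.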